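`C[CH:3](C)[N:6]=[CH2:8]`

N6-H3 has to be made and C3-H3 has to be broken in the step `C[CH:3](C)[N:6]=[CH2:8]>>C[C-:3](C)[NH+:6]=[CH2:8]`. This step is classed by the bonds that change in it: a hydrogen-nitrogen bond forms and a carbon-hydrogen bond breaks; the other members are steps that start from one molecule, taken from two public data sets and computed anew, that share this pattern. The sorting looks at the changing bonds and at which of them share an atom, at nothing beyond in the molecule; the members hold up to 9 non-hydrogen atoms. The reactant is a neutral imine. Its nitrogen, N6, carries two carbon neighbours and bears no hydrogen: C8, a methylene end joined to N6 by the double bond, and C3, joined to N6 by a single bond. C3 is the central carbon of an isopropyl group and carries two methyl groups and the hydrogen H3, the one hydrogen on that carbon. C8 carries two hydrogens of its own. H3 is the atom that travels, and its two ends, C3 and N6, are directly bonded neighbours. At the saddle point the three atoms C3, H3 and N6 form a three-membered ring, and C8 lies outside that ring. In the product N6 bears the former H3 and a formal positive charge, and C3, now without hydrogen, bears a formal negative charge beside its two methyl groups. The two opposite charges stand on adjacent atoms of a neutral molecule. Both barriers are electronic energies in the gas phase, counted from the minimum at the reactant end of the path, on geometries from B3LYP-D3(BJ)/def2-SVP. +5.3 kcal/mol: by so much this step's barrier moves from B3LYP-D3(BJ)/def2-SVP, 62.9 kcal/mol, to ωB97M-V/def2-TZVP, 68.2 kcal/mol. Eight of ten of the 223 steps of its class computed alike show a move between -2.2 kcal/mol and +1.9 kcal/mol, with a median of -0.8 kcal/mol: this step lies over the upper end of that span. Here the allowance outweighs the class's median move, -0.8 kcal/mol; for a next step computed alike expect the barrier at ωB97M-V/def2-TZVP within 2.7 kcal/mol of its barrier at B3LYP-D3(BJ)/def2-SVP plus the class's median: in the class itself that held for eight of ten or more of the steps. Taken as it is, this step's barrier at B3LYP-D3(BJ)/def2-SVP misses the one at ωB97M-V/def2-TZVP by 5.3 kcal/mol; with the median added it reads 62.1 kcal/mol and misses by 6.1 kcal/mol: outside the allowance; on this step the median added makes the miss larger, not smaller. This step is one of the 223 steps counted.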